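Start with what you can read off the drawing. Here is the first reaction, `CC[C:8]([CH:5]=[CH2:3])=[CH2:2].FC(F)[CH:1]=[O:9]>>CC[C:8]1=[CH:5][CH2:3][O:9][C@H:1](C(F)F)[CH2:2]1`, and here is the second, `CC[C:8]([CH:5]=[CH2:3])=[CH2:2].Clc1ccccc1[CH:1]=[O:9]>>CC[C:8]1=[CH:5][CH2:3][O:9][C@H:1](c2ccccc2Cl)[CH2:2]1`. The diene is the same in both, with its ethyl group on C8, next to the reacting end C2. The aldehyde differs. C1 carries a difluoromethyl group in one reaction and a 2-chlorophenyl group in the other. Two bonds form, C2-C1 and C3-O9. The group that was changed sits directly on C1, an atom that gains a bond.

What would you predict from these structures alone? The forecaster reasoned that two fluorine atoms on the carbon next to C1 would deplete the carbonyl with no conjugation to compensate. The forecaster argued that the ring of the 2-chlorophenyl aldehyde would stabilise the reactant by conjugation, which should be partly given up as C1 pyramidalizes. The forecaster expected the difluoromethyl member to have the lower barrier, and it guessed a size for the gap.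

For the energies, energies are given in electronic energy at ωB97M-V/def2-TZVP//B3LYP-D3(BJ)/def2-SVP in the gas phase and a barrier is counted from the separated molecules, unless something else is named. Each member's transition state is the exo one; the endo paths are not compared here. The blind forecast that the difluoromethyl member would have the lower barrier holds: the barrier in electronic energy above the separated molecules at ωB97M-V/def2-TZVP//B3LYP-D3(BJ)/def2-SVP in the gas phase for the difluoromethyl member, 18.4 kcal/mol, is lower than that for the 2-chlorophenyl member, 23.5 kcal/mol. As for the size of the gap, the blind forecast of 4.0 kcal/mol for the gap by which the difluoromethyl member would lie below the other, both barriers taken in electronic energy above the separated molecules at ωB97M-V/def2-TZVP//B3LYP-D3(BJ)/def2-SVP in the gas phase, came out 1.1 kcal/mol too small, which counts as a hit. What does the change do from one member to the other? The barrier in electronic energy above the separated molecules at ωB97M-V/def2-TZVP//B3LYP-D3(BJ)/def2-SVP in the gas phase of the difluoromethyl member lies 5.1 kcal/mol below that of the 2-chlorophenyl member.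

Now look at the transition states, one bond at a time. Begin at the carbon that carries the group. In the optimised structures, C2-C1 at the transition state of the 2-chlorophenyl member, 2.11 Å, is longer than that bond at the transition state of the difluoromethyl member, 2.05 Å. What about the oxygen end? C3-O9 at the transition state of the 2-chlorophenyl member, 1.98 Å, is shorter than that bond at the transition state of the difluoromethyl member, 2.13 Å. To ask how far the bonds have come, you need a measure: bond orders are Wiberg bond orders in the IAO basis, at B3LYP-D3(BJ)/def2-SVP. How far, then, have the two forming bonds got? The mean share of their change in bond order that the two forming bonds have made at the transition state of the 2-chlorophenyl member, 42%, and that at the transition state of the difluoromethyl member, 38%, are about the same. Inside the difluoromethyl member, you can compare one bond with the other: at the transition state of the difluoromethyl member, C2-C1 is further along than C3-O9. Where on the path does each transition state stand? The transition state of the difluoromethyl member is early, and the transition state of the 2-chlorophenyl member is central. How evenly do the two bonds change? The synchronicity at the transition state of the difluoromethyl member, 0.80, is smaller than that at the transition state of the 2-chlorophenyl member, 0.93.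

Where does the step end? In the calculation, the reaction energy in electronic energy between the separate, relaxed molecules of the two sides at ωB97M-V/def2-TZVP//B3LYP-D3(BJ)/def2-SVP in the gas phase for the difluoromethyl member, -34.8 kcal/mol, is lower than that for the 2-chlorophenyl member, -27.8 kcal/mol. The calculation offers a second pair of barriers for you to compare: the barrier in electronic energy above the separated molecules at B3LYP-D3(BJ)/def2-SVP in the gas phase for the difluoromethyl member, 11.7 kcal/mol, is lower than that for the 2-chlorophenyl member, 17.5 kcal/mol. Does the C3-O9 distance at the transition state go along with the barrier here? In this pair the lower barrier in electronic energy above the separated molecules at ωB97M-V/def2-TZVP//B3LYP-D3(BJ)/def2-SVP in the gas phase goes with the longer C3-O9 distance at the transition state.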